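`CC[C:8]#[N+:6][CH2-:9].C[C:2]#[C:5]c1cccc(F)c1`

C8-C2 and C9-C5 are the two bonds that have to be made in `CC[C:8]#[N+:6][CH2-:9].C[C:2]#[C:5]c1cccc(F)c1>>CC[C:8]1=[N:6][CH2:9][C:5](c2cccc(F)c2)=[C:2]1C`, and no bond has to break. Which atoms do they join? On the left stands a chain of three atoms: C8 carries the ethyl group and is joined by a triple bond to N6, which bears a formal positive charge, and N6 is joined by a single bond to C9, a methylene end with a formal negative charge. In the alkyne beside it, C2 carries a methyl group, C5 carries the fluorophenyl group, and C2-C5 is drawn as a triple bond.

What do the two new bonds build? The two ends of the chain, C8 and C9, each reach one carbon of the alkyne: C8 is joined to C2, and C9 is joined to C5. A five-membered ring closes, with one ring nitrogen and four ring carbons. In the drawn ring, C2-C5 and C8-N6 are double bonds, C9 is a methylene group between N6 and C5, and the methyl, ethyl and fluorophenyl groups stay on the atoms that carried them.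

The step drawn here, read from left to right, is a 1,3-dipolar cycloaddition of a nitrile ylide to an alkyne.

Energies and bond orders have to come from the calculation. For all that follows, the setting, unless another is named: electronic energy, B3LYP-D3(BJ)/def2-SVP, the gas phase; a barrier is measured from the complex of the two partners. The bond orders are of Wiberg's kind, in the IAO basis.

How high is the barrier that stands between the two partners and the ring? The calculation gives a 13.0 kcal/mol barrier above the complex of the two partners, in electronic energy at B3LYP-D3(BJ)/def2-SVP in the gas phase. Beside it stands a 14.5 kcal/mol barrier above the complex of the two partners, in electronic energy at ωB97M-V/def2-TZVP//B3LYP-D3(BJ)/def2-SVP in the gas phase.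

Where does the transition state lie between the two ends of the path? Early or late is judged here by the bond orders: on average the two forming bonds have come 19% of their way at the transition state (early under 40%, late over 60%), which makes it early; the place on the way, in per cent of the stretch, is a second measure. 29% of the stretch of the path in which the bonds change lies before the transition state.

The path runs in one stage. The atoms to watch on this path are C8 and C2, and C9 and C5. In the calculation, at 26% of the stretch of the path in which the bonds change the electronic energy at B3LYP-D3(BJ)/def2-SVP in the gas phase is 13.0 kcal/mol above the complex of the two partners, with C8-C2 at 2.38 Å (bond order 0.20), C9-C5 at 2.65 Å (0.14).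

What becomes of C8-C2 and C9-C5 on the far side of the barrier? At 96% of that stretch the energy is -56.9 kcal/mol, with C8-C2 at 1.63 Å (bond order 0.99), C9-C5 at 1.61 Å (0.95). The point at 96% of that stretch is not the path's end: its energy stands 26.9 kcal/mol above the minimum at the product end of the path. For the step, the calculation gives a -83.8 kcal/mol reaction energy between the minima at the two ends of the path, in electronic energy at B3LYP-D3(BJ)/def2-SVP in the gas phase.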